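The question: which bonds change in the step `C[S@:7](=[O:9])[S:2][CH2:8]c1cccc(C#N)c1>>C[S:7][OH:9].N#Cc1cccc([CH:8]=[S:2])c1`, and what stands on each side of it?

The bonds change in a ring of five atoms: H8, C8, S2, S7 and O9. The step drawn here, read from left to right, is a syn elimination of a thiosulfinate over five centres, giving a thiocarbonyl compound and a sulfenic acid.

The left side is one molecule, `C[S@:7](=[O:9])[S:2][CH2:8]c1cccc(C#N)c1`. In it S2 bridges S7 and C8, and O9 is doubly bonded to S7. S7 also bears a methyl group and is drawn as a stereocentre. H8 is one of the two hydrogens on the methylene carbon C8, which also carries an aromatic ring with a cyano group meta to C8. The right side is two molecules: the sulfenic acid `C[S:7][OH:9]`, which holds S7, O9 and H8, and the thiocarbonyl compound `N#Cc1cccc([CH:8]=[S:2])c1`, which holds C8 and S2. H8-O9 is the new bond on the product side, and O9 is now a hydroxyl oxygen. H8-C8 is lost. S2-S7 breaks, and this bond is what divides the one molecule into two. C8-S2 rises to a double bond, and S7-O9 drops to a single bond. The product side shows no drawn configuration at S7.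

Each reaction energy is the difference between the separate, relaxed molecules of the two sides: what the product side has, less what the reactant side has; in this class one molecule becomes two; energies, geometries and harmonic frequencies alike come from B3LYP-D3(BJ)/def2-SVP, gas phase. This step's reaction energy is 14.2 kcal/mol in electronic energy and 12.1 kcal/mol with zero-point energy: a correction of -2.1 kcal/mol. The correction is a change in zero-point energy, the energy that every vibration keeps even at absolute zero: two molecules made from one have fewer vibrations together than the one had. Over 8,144 computed steps of every class in which one molecule becomes two (up to 24 non-hydrogen atoms), the median correction is -3.8 kcal/mol, four in five from -5.0 kcal/mol to -2.4 kcal/mol; for a step whose class is not counted, that gives: electronic reaction energy less 3.8 kcal/mol, margin 1.4 kcal/mol. -2.5 kcal/mol is the median correction of 83 counted steps of this one class; four in five of them lie from -2.8 kcal/mol to -2.0 kcal/mol; the step told here stands inside that range. For a further step of the class: take 2.5 kcal/mol off its electronic reaction energy to obtain the one with zero-point energy; margin 0.5 kcal/mol, as far as that range reaches from the median; neither margin says how accurate a reaction energy is at this level: each measures the spread of the correction. The coarser rule, worked on this step, gives 10.4 kcal/mol where the calculation has 12.1 kcal/mol: 1.7 kcal/mol apart, outside the coarser rule's margin of 1.4 kcal/mol. Worked with the class's median, 14.2 kcal/mol less 2.5 kcal/mol comes to 11.7 kcal/mol, 0.4 kcal/mol from the computed 12.1 kcal/mol, inside the class's margin of 0.5 kcal/mol; the nearer estimate is the class's.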